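Bonds to make and break, by label, in `C[C@:3]1(c2cccc(Cl)c2)[CH2:6][C:9](=O)[O:7]1>>C[C:3](c1cccc(Cl)c1)=[O:7].O=[C:9]=[CH2:6]`: C6-C3 and O7-C9 break. C6-C9 and C3-O7 each rise to a double bond. The step drawn here, read from left to right, is a [2+2] cycloreversion of a beta-lactone to a ketene and a carbonyl compound.

Now the atoms, starting with the reactant `C[C@:3]1(c2cccc(Cl)c2)[CH2:6][C:9](=O)[O:7]1`. It is a lactone, a four-membered ring of three carbons and one oxygen. Walking round that ring by label: C3, C6, C9, O7, then back to C3. C9 is the carbonyl carbon and carries the one oxygen outside the ring, which has no label here. O7 is the ring oxygen, bonded to C9 and to C3. C6 is a methylene between C3 and C9, and its two hydrogens are all it carries beyond those ring bonds. C3 carries four groups other than hydrogen: a methyl group, an aryl group, C6 and O7. All four differ, so C3 is a stereocentre. The aryl group is a benzene ring with chlorine meta to the bond to C3.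

Note to self: all four pairs of atoms in the bond list are already bonded in the reactant. The whole change sits in the ring: two ring bonds are lost and the remaining two gain double-bond character. C6-C3 and O7-C9 share no atom, so cutting both splits the ring into two fragments. One fragment holds C3 and O7 and is the ketone `C[C:3](=[O:7])c1cccc(Cl)c1`: C3 keeps its methyl and aryl groups and now carries O7 through a double bond, and the stereocentre is gone. The other fragment holds C6 and C9 and is ketene `[CH2:6]=[C:9]=O`: the methylene end C6 is double-bonded to C9, and C9 is double-bonded to its carbonyl oxygen. Every group ends up on the atom it started on, and no hydrogen moves. The methyl and aryl groups go off with the ketone, the two hydrogens of C6 with the ketene. The chlorine stays on the benzene ring, in the ketone.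

A bond's progress is the share made of its change in Wiberg bond order from end to end of the path; the energies, electronic, in the gas phase, at B3LYP-D3(BJ)/def2-SVP, count from the minimum at the reactant end of the path. This step's barrier is 47.6 kcal/mol and its reaction energy +20.5 kcal/mol. The saddle point in numbers: C6-C3 2.42 Å (bond order 0.29) and O7-C9 1.61 Å (bond order 0.61). On the mean the two breaking bonds have come 56% of their way at the saddle point; the 143 steps of its class computed alike show a median of 62%, eight of ten between 55% and 68%: this step lies at the lower edge of that span. These steps split at their median reaction energy, +25.4 kcal/mol: the less uphill half has its saddle points at a median of 57%, the other half at 65%: in this class the bonds have come less far at the saddle points of the less uphill steps; this step is of the less uphill half. Beside two other classes computed alike, from the most downhill on, each with its median reaction energy and the median of how far the bonds have come at its saddle points: a 1,3-dipolar cycloaddition of a nitrile oxide to an alkyne, 118 steps: -76.2 kcal/mol, 18%; a 1,3-dipolar cycloaddition of a nitrone to an alkene, 415 steps: -20.9 kcal/mol, 39%; this step's class, 143 steps: +25.4 kcal/mol, 62%.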